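`CC[N:3]=[N+:1]=[N-:4].C/[CH:9]=[CH:7]\[N+](=O)[O-]`

The ring in which the bonds change has five atoms at the saddle point of this step, N3, N1, N4, C9 and C7: `CC[N:3]=[N+:1]=[N-:4].C/[CH:9]=[CH:7]\[N+](=O)[O-]>>CC[N:3]1[N:1]=[N:4][C@@H:9](C)[C@H:7]1[N+](=O)[O-]`. The step drawn here, read from left to right, is a 1,3-dipolar cycloaddition of an azide to an alkene.

Which atoms meet which? The azide carries the ethyl group on N3, N1 is its central atom, and N4 is its free end. The alkene carries the nitro group on C7 and the methyl group on C9. The drawing joins the ends of the two molecules: N3-C7 forms and N4-C9 forms. Two new bonds therefore link the molecules. N3-N1 drops to a single bond, and C7-C9 drops to a single bond.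

Where do the structures of this path come from? The saddle point and the minima on both sides were optimised at B3LYP-D3(BJ)/def2-SVP, in the gas phase. The levels B3LYP/6-31G(d) and M06-2X/def2-TZVP enter as single points on those geometries.

What does a change of level do to the barrier of this step? Read every energy as electronic energy at B3LYP-D3(BJ)/def2-SVP in the gas phase unless the sentence names something else, and every barrier as measured from the separated molecules. Two single-point levels remain to be taken in turn, starting with the one whose name begins like that of the geometry's own. Set against B3LYP-D3(BJ)/def2-SVP, B3LYP/6-31G(d)//B3LYP-D3(BJ)/def2-SVP raises the barrier, counted from the separated molecules, by 7.3 kcal/mol, both in electronic energy in the gas phase. Now the other single point. Set against B3LYP-D3(BJ)/def2-SVP, M06-2X/def2-TZVP//B3LYP-D3(BJ)/def2-SVP raises the barrier, counted from the separated molecules, by 8.7 kcal/mol, both in electronic energy in the gas phase.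

How high is the barrier itself at each level? The geometry's own level stands at the head of the list, and the two single points keep their order. With the saddle point and the minima on both sides kept as optimised at B3LYP-D3(BJ)/def2-SVP, the barrier in electronic energy above the separated molecules in the gas phase comes to 10.8 kcal/mol at B3LYP-D3(BJ)/def2-SVP, 18.1 kcal/mol at B3LYP/6-31G(d) and 19.5 kcal/mol at M06-2X/def2-TZVP.

One question remains, and it leaves the saddle point behind: what separates the relaxed molecules of the two sides? The geometry's own level gives the step a reaction energy of -31.4 kcal/mol at B3LYP-D3(BJ)/def2-SVP in the gas phase, in electronic energy, between the separate, relaxed molecules of the two sides. The single point taken to begin with gives it a reaction energy of -24.9 kcal/mol at B3LYP/6-31G(d)//B3LYP-D3(BJ)/def2-SVP in the gas phase, in electronic energy, between the separate, relaxed molecules of the two sides. The other single point gives it a reaction energy of -31.7 kcal/mol at M06-2X/def2-TZVP//B3LYP-D3(BJ)/def2-SVP in the gas phase, in electronic energy, between the separate, relaxed molecules of the two sides.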